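Question: in the step below, which bonds change, between which atoms, and how high is its barrier?

Answer: `Cc1cccc([C:3]#[N+:4][S-:2])c1` carries a phenyl ring on C3, and that ring has a methyl group meta to C3. N4 stands next to C3 and bears the formal positive charge; S2 stands at the end of the chain, attached to N4 alone, and bears the formal negative charge. The second molecule, `[CH:7]#[C:6]C`, is propyne: C6 bears a methyl group, C7 bears a hydrogen, and a triple bond joins the two carbons. The whole step is written `Cc1cccc([C:3]#[N+:4][S-:2])c1.C[C:6]#[CH:7]>>Cc1cccc(-[c:3]2[n:4][s:2][cH:7][c:6]2C)c1`. As drawn, from left to right, this step is a 1,3-dipolar cycloaddition of a nitrile sulfide to an alkyne.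

Each end of the nitrile sulfide meets one end of the alkyne. C3-C6 forms, so the carbon with the aryl group is joined to the carbon with the methyl group. S2-C7 forms, so the sulfur is joined to the carbon with the hydrogen. Two bonds form, and none breaks. C3-N4 and C6-C7 are triple bonds in the drawn reactants and ring bonds in the drawn product. No hydrogen moves, and every atom of the two reactants stands in the one product.

The product `Cc1cccc(-[c:3]2[n:4][s:2][cH:7][c:6]2C)c1` is an isothiazole, with a new five-membered ring that holds sulfur and nitrogen side by side. In it C3 bears the aryl group, C6 the methyl group and C7 its hydrogen, while N4 and S2 carry no formal charge.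

Barriers from the separated molecules, in electronic energy, in the gas phase, on geometries optimised at B3LYP-D3(BJ)/def2-SVP. The barrier of this step: 18.1 kcal/mol at B3LYP/def2-SVP; 10.1 kcal/mol at B3LYP-D3(BJ)/def2-SVP; the move, -8.0 kcal/mol. Over 298 steps of the class, computed alike, that change has a median of -8.1 kcal/mol; its middle eight tenths run from -10.0 kcal/mol to -6.1 kcal/mol: this step lies inside that span. What to allow for on a next step of this class computed alike: 2.0 kcal/mol around the barrier at B3LYP/def2-SVP with the class's median added, as in eight of ten or more of these steps. Held against this step: the sum, 10.0 kcal/mol, lies 0.1 kcal/mol from the barrier at B3LYP-D3(BJ)/def2-SVP, 10.1 kcal/mol: inside the allowance.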